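Which groups sit at the reacting atoms? The step as drawn runs `C[S:3][O:1][CH2:8][C:6]#[C:2]c1ccc(Br)cc1>>C[S@@:3](=[O:1])[C:2](c1ccc(Br)cc1)=[C:6]=[CH2:8]`. In the reactant, S3 carries a methyl group and a single bond to O1. O1 is bonded to C8, a methylene carbon, and C8 is joined to C6. C6 and C2 share the triple bond, and C2 carries the para-bromophenyl group.

As drawn, from left to right, this step is a [2,3]-sigmatropic rearrangement of a propargylic sulfenate to an allenyl sulfoxide.

Which bonds change? C2-S3 forms, joining the sulfur to the alkyne carbon that bears the aryl ring. C8-O1 breaks, which parts the oxygen from the methylene carbon. C6-C8 rises to a double bond, O1-S3 rises to a double bond, and the triple bond C2-C6 becomes a double bond. At the saddle point the reacting atoms form a ring of five atoms.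

What is new in the product? S3 now bears the methyl group, a doubly bonded O1 and C2, and it is drawn as a stereocentre of one configuration. C2, C6 and C8 make up an allene with a terminal methylene at C8.

Electronic energies in the gas phase, barriers from the reactant at its lowest located minimum; both levels on geometries from B3LYP-D3(BJ)/def2-SVP. Between B3LYP-D3(BJ)/def2-SVP and ωB97M-V/def2-TZVP this step's barrier moves by +0.7 kcal/mol: from 21.6 kcal/mol to 22.3 kcal/mol. The 138 steps of its class computed alike show +1.5 kcal/mol in the median for that change, eight of ten between -0.5 kcal/mol and +4.0 kcal/mol: this step lies inside that span. The median move of the class, +1.5 kcal/mol, falls short of the allowance in size, so the allowance weighs more; for a next step computed alike, put the ωB97M-V/def2-TZVP barrier at the B3LYP-D3(BJ)/def2-SVP barrier plus the class's median, allowance 2.5 kcal/mol: among the steps counted the allowance covered eight of ten or more. By themselves this step's two barriers differ by 0.7 kcal/mol; the sum with the median, 23.1 kcal/mol, is 0.8 kcal/mol off, within the allowance; for this one step adding the median widens the miss. This step is itself among the 138 steps counted.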